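`C[N+:3](C(O)O)([O-:6])[CH3:8]`

Two bonds matter here. C8-O6 forms and C8-N3 breaks. I write the first case down: `C[N+:3](C(O)O)([O-:6])[CH3:8]>>C[N:3](C(O)O)[O:6][CH3:8]`. In the reactant C8 is a methyl carbon on N3, and O6 sits on N3 as well, with a formal negative charge against the formal positive charge on nitrogen. In the product C8 is bonded to O6, the link between N3 and O6 is kept, and both formal charges are gone. One methyl group changes its neighbour from nitrogen to oxygen. That is the whole step as drawn.

Now the second case: `CC[N+:3](C)([O-:6])[CH3:8]>>CC[N:3](C)[O:6][CH3:8]`. I compare the two reactants atom by atom, `C[N+:3]([CH3:8])([O-:6])C(O)O` against `CC[N+:3](C)([CH3:8])[O-:6]`. The oxide oxygen, the methyl group that changes place and the spectator methyl group are common to both. One group differs. The dihydroxymethyl member carries a carbon with two hydroxyl groups on N3. The ethyl member carries a plain ethyl group there. I note where that is. N3 is the atom that gives up its bond to C8. The varied group stands directly on a reacting atom, one bond away from O6 and from C8.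

What do I want to know? How high is each barrier? What charge does N3 carry at each saddle point? How far have the two changing bonds come there? Where does each step come out in energy?

I need a convention for the energies, and I fix it now: energies are given in electronic energy at B3LYP-D3/TZVP in the gas phase, unless something else is named, and a barrier is counted from the reactant as the data set optimised it on its own. The energies are the RGD1 data set's own, at B3LYP-D3/TZVP; the set assigned each saddle point to its reaction with a trained classifier and reports no path followed from any of them at a DFT level; bond orders and charges are ours, at B3LYP-D3(BJ)/def2-SVP on the data set's geometries.

Barriers come next, and the computed result is that from the dihydroxymethyl member to the ethyl member the barrier in electronic energy at B3LYP-D3/TZVP in the gas phase (above the reactant as the data set optimised it on its own) goes down by 12.7 kcal/mol, from 72.2 kcal/mol to 59.5 kcal/mol.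

Now I look at the two saddle points. One definition is needed: by bond order is meant the Wiberg bond order in the IAO basis, by charge the IAO charge, at B3LYP-D3(BJ)/def2-SVP on the data set's geometries. The changed group is attached to N3. I ask about nitrogen at the saddle point, and the calculation finds that the charge on N3 at the transition state of the dihydroxymethyl member, 0.02 e, is more negative than that at the transition state of the ethyl member, 0.06 e. Then the other two reacting atoms and the two changing bonds. For these, the two members are about the same in the mean share of their change in bond order that the two forming and breaking bonds have made, the charge on C8, the charge on O6 and the synchronicity, all at the transition state. On the position of the saddle point between the two sides, the transition state is central in both members.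

What is left is the product side of each step. I set the two members beside each other: the reaction energy in electronic energy at B3LYP-D3/TZVP in the gas phase (between the molecules of the two sides, each as the data set optimised it on its own) for the ethyl member, -11.3 kcal/mol, is lower than that for the dihydroxymethyl member, -2.7 kcal/mol.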